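Question: how does the fragmentation `OCCN[CH:2](O)[CH2:8][OH:6]>>[H]/[O+:6]=[C-:8]\[H].OCCN[CH2:2]O` run along its path, where does its transition state lie, and how high is its barrier?

Start with the reactant `OCCN[CH:2](O)[CH2:8][OH:6]` as drawn. C2 carries a hydroxyl group, the amino nitrogen of the hydroxyethylamino chain, one hydrogen, and C8. C8 is the carbon of a hydroxymethyl group: it bears the hydroxyl oxygen O6 and two hydrogens, among them H8. On the product side C8 leaves with O6 and a single hydrogen as the small fragment `[H]/[C-:8]=[O+:6]\[H]`, and the remainder is `OCCN[CH2:2]O`, in which C2 now has two hydrogens. Reading the two sides against each other, C2-C8 breaks, C8-H8 breaks, and C2-H8 forms. The atoms C2, C8 and H8 make up a three-membered ring at the transition state, and O6 stands outside that ring.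

What would one expect from the structures alone? The forecaster reasoned that the released fragment would be a very high-energy species, helped only somewhat by the lone pairs of its hydroxyl oxygen. It reasoned that the barrier should therefore be very large. The forecaster thought that the hydrogen could bridge the two carbons only once the carbon-carbon bond had lengthened, so that C2-C8 would change before C8-H8. The forecaster pictured a phase of carbon-carbon stretching and then a phase of hydrogen transfer, which it expected to amount to two stages through a single transition state. The forecaster argued that so costly a step should have a late transition state.

Now the path itself, from the reactant end onward. Two conventions are needed beforehand: what follows is electronic energy at B3LYP-D3(BJ)/def2-SVP in the gas phase wherever nothing else is named, with each barrier counted from the minimum at the reactant end of the path, and bond orders are Wiberg bond orders in the IAO basis and charges are IAO charges.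

Look at the carbon-carbon distance and at where H8 stands on the way up: at 26% of the stretch of the path in which the bonds change the electronic energy at B3LYP-D3(BJ)/def2-SVP in the gas phase is 66.3 kcal/mol above the minimum at the reactant end of the path, with C2-H8 at 2.00 Å (bond order 0.03), C8-H8 at 1.09 Å (0.92), C2-C8 at 2.33 Å (0.68).

The next thing to look at is the hydrogen between its two carbons, at a point just beyond the top of the path: at 50% of that stretch the energy is 80.2 kcal/mol, with C2-H8 at 1.22 Å (bond order 0.58), C8-H8 at 1.40 Å (0.36), C2-C8 at 2.44 Å (0.27).

Where is the top? In the calculation, the transition state lies at 44% of the stretch of the path in which the bonds change. On the character of that saddle point, the blind forecast that the transition state would be late does not hold: judged by how far the bond changes have come, the transition state is central.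

Do the three bonds change one after another? For the carbon-carbon bond, C2-C8 is half changed at 41% of the stretch of the path in which the bonds change. For the two bonds to hydrogen, C8-H8 is half changed at 46% of that stretch, and C2-H8 is half changed at 47% of that stretch. As to the sequence, the blind forecast that C2-C8 would change before C8-H8 along the path stays open: the calculation does not settle it. The forecast that the path would run in two stages does not hold: along the path the bonds change in one stage.

How high is the climb? The top of the path corresponds to a barrier of 82.2 kcal/mol in electronic energy above the minimum at the reactant end of the path at B3LYP-D3(BJ)/def2-SVP in the gas phase. A single-point energy on the same geometries yields a barrier of 89.0 kcal/mol in electronic energy above the minimum at the reactant end of the path at ωB97M-V/def2-TZVP//B3LYP-D3(BJ)/def2-SVP in the gas phase. Regarding the height, the blind forecast of 80.0 kcal/mol for the barrier in electronic energy above the minimum at the reactant end of the path at B3LYP-D3(BJ)/def2-SVP in the gas phase was 2.2 kcal/mol too low.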